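The forecaster thought at once of a group transfer around a ring. To set the scene from the drawn structures: partner A is `[H]/[N:7]=[C:3](\[CH3:2])C=C`, which bears C2, C3, H7 and N7, and partner B is `[H]/[N:9]=[CH:8]/O`, which bears C8 and N9. The whole step is `[H]/[N:9]=[CH:8]/O.C=C/[C:3](=[N:7]/[H])[CH3:2]>>C=C[C:3]#[N:7].O[CH:8]([NH2:9])[CH3:2]`. C8-C2 forms and N9-H7 forms, while C2-C3 breaks and H7-N7 breaks. The reacting atoms C2, C3, N7, H7, N9 and C8 make up a ring of six atoms at the saddle point. On the drawing, the imine of the methyl-bearing molecule ends as a nitrile next to its vinyl group, and the hydroxy imine ends as a saturated amino alcohol.

Now the reasoning toward the guesses. The forecaster reasoned that a methyl carbon moving between two carbons would have to pass through a five-coordinate arrangement with weak partial bonds on both sides. It reasoned that this should cost much more than a hydrogen shift, so the barrier was expected to be very high. The forecaster thought the new triple bond and its conjugation with the vinyl group would help the product side, but it expected that help to fall short of making up for the poor overlap of a migrating alkyl group. The forming carbon-carbon contact was expected to be long and weakly bound, as the forecaster pictured for alkyl migrations. The hydrogen transfer between the two nitrogens was thought to be the easy part, and the forecaster expected it to be roughly midway at the saddle point. The forecaster argued that making and breaking should be balanced around the ring and that the reaction should be near thermoneutral, so it expected a central transition state.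

On to the calculation, geometry to start with. For the methyl carbon's new contact, the optimised saddle point has a C8-C2 distance of 2.32 Å at the transition state. The forecast of 2.20 Å for C8-C2 is 0.12 Å shorter than the calculated value and counts as a hit. The bond that this carbon is leaving stands at a C2-C3 distance of 2.12 Å, against a C2-C3 distance of 1.51 Å at the reactant end of the path. Next the hydrogen: the computed structure shows an H7-N7 distance of 1.59 Å at the transition state. On this length, the forecast of 1.30 Å for H7-N7 is 0.29 Å shorter than the calculated value. On the receiving side the same hydrogen sits at an N9-H7 distance of 1.09 Å.

How far has each bond come? A convention for my later self: charges are IAO charges and bond orders are Wiberg bond orders in the IAO basis, at B3LYP-D3(BJ)/def2-SVP. For the hydrogen, H7-N7 has made 79% of its change in bond order at the transition state, and N9-H7 has made 76% of its change in bond order. The hydrogen transfer is thus further along than the forecaster's guess of roughly midway. For the methyl carbon, C2-C3 has made 59% of its change in bond order, and C8-C2 has made 32% of its change in bond order. Over the ring as a whole, the four forming and breaking bonds have made 62% of their change in bond order on average. As to where the saddle point lies on the path, the blind forecast that the transition state would be central does not hold: the transition state is late.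

Sequence, for the record: the path runs in one stage, and along the path H7-N7 and N9-H7 change together. Also, along the path C8-C2 lags behind C2-C3.

Energies come now, with their convention: the level is ωB97M-V/def2-TZVP//B3LYP-D3(BJ)/def2-SVP in the gas phase and the energies are given in electronic energy, unless something else is named; a barrier is counted from the complex of the two partners. Where does the cost sit? In the split of the barrier, the 119.8 kcal/mol of electronic energy to distort partner A, the 10.2 kcal/mol of electronic energy to distort partner B and the electronic interaction energy of -61.9 kcal/mol between them add up to the barrier of 68.1 kcal/mol in electronic energy above the separated molecules at B3LYP-D3(BJ)/def2-SVP in the gas phase. The two ends of the path are separated by a reaction energy in electronic energy between the minima at the two ends of the path at ωB97M-V/def2-TZVP//B3LYP-D3(BJ)/def2-SVP in the gas phase that comes to 3.9 kcal/mol. For the climb itself the calculation gives a barrier in electronic energy above the complex of the two partners at ωB97M-V/def2-TZVP//B3LYP-D3(BJ)/def2-SVP in the gas phase that comes to 87.3 kcal/mol. The blind forecast of 55.0 kcal/mol for the barrier in electronic energy above the complex of the two partners at ωB97M-V/def2-TZVP//B3LYP-D3(BJ)/def2-SVP in the gas phase lies 32.3 kcal/mol under the calculated value.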